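The four-membered ring of `CCC(=O)[C:1]1=[CH:3][C:9](=O)[C@@H:7]1Cl` is a cyclobutenone, and its four carbons are C1, C3, C9 and C7. C1 carries the propanoyl group, a ketone carbonyl joined to an ethyl group, and is doubly bonded to C3, which bears a single hydrogen. C9 is the ring carbonyl carbon, bonded to C3 on one side and to C7 on the other. C7 is the one saturated ring carbon: it bears the chlorine and a hydrogen, and its bond to C1 closes the ring. C7 therefore has the ring carbonyl on one side and the carbon with the propanoyl group on the other. The step as drawn is `CCC(=O)[C:1]1=[CH:3][C:9](=O)[C@@H:7]1Cl>>CCC(=O)/[C:1]([CH:3]=[C:9]=O)=[CH:7]\Cl`. Setting the two sides against each other shows a ring opening in which all four ring bonds change and no new connection between atoms appears. C9-C7 breaks, and the ring becomes an open chain that runs from C7 through C1 and C3 to C9. C9-C3 rises to a double bond, which leaves C9 doubly bonded to both C3 and its oxygen, so that this end of the chain is a ketene. C1-C7 rises to a double bond, and C3-C1 drops to a single bond. The propanoyl group remains on C1, and C7 keeps its chlorine and its hydrogen, now as the far end of a carbon-carbon double bond. C1 thus carries three things in the product: the propanoyl group, the arm that ends in the ketene, and the double bond to C7. How high is the barrier to this opening?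

Energies are electronic, at B3LYP-D3(BJ)/def2-SVP; the barrier is counted from the minimum at the reactant end of the path; each number in a solvent rests on single points at the gas-phase geometries and is set against the gas phase; 0.5 kcal/mol or less counts as about the same. For this ring opening the calculation finds a barrier of 22.0 kcal/mol in the gas phase. With the conductor-like model, acetonitrile raises the barrier by 2.0 kcal/mol; toluene raises it by 1.1 kcal/mol. With SMD, acetonitrile raises the barrier by 2.7 kcal/mol; toluene raises it by 1.7 kcal/mol. For acetonitrile SMD leaves the barrier 0.7 kcal/mol above the conductor-like model's, the larger of the two gaps between the models. The charges are IAO charges. The labelled atoms are the four ring carbons as drawn, C1, C3, C9 and C7, and the bonds that change at them are C9-C7, which breaks, C9-C3 and C1-C7, which rise to double bonds, and C3-C1, which drops to a single bond. Signs aside, the labelled atoms bear 0.18 e more charge at the transition state than at the reactant end of the path. Take 100 steps computed alike whose labelled atoms bear over 0.10 e more charge, signs aside, at the transition state: acetonitrile in the conductor-like model lowers the barrier in 64 of them, leaves it about the same in 20 and raises it in 16; this step is among the 16 with the higher barrier; in SMD acetonitrile raises this step's barrier.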